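`[CH:1]#[N+:5][S-:3].C[C:9](C)=[CH:7]c1ccccc1Cl>>C[C:9]1(C)[S:3][N:5]=[CH:1][C@@H:7]1c1ccccc1Cl`

`[CH:1]#[N+:5][S-:3].C[C:9](C)=[CH:7]c1c(F)c(F)c(F)c(F)c1F>>C[C:9]1(C)[S:3][N:5]=[CH:1][C@@H:7]1c1c(F)c(F)c(F)c(F)c1F`

One class holds both reactions shown: taken from left to right as drawn, either one is a 1,3-dipolar cycloaddition of a nitrile sulfide to an alkene.

The single change between the two structures is the group on C7: the 2-chlorophenyl member has a 2-chlorophenyl group there, the pentafluorophenyl member a pentafluorophenyl group. On the left-hand side of each reaction stand two separate molecules. One is the same nitrile sulfide in both: C1 carries one hydrogen and a triple bond to N5, N5 carries a positive charge and a bond to S3, and S3 carries a negative charge. The other is the alkene, with a double bond between C7 and C9; C9 bears two methyl groups, and C7 bears one hydrogen and the varied group. On the right-hand side of each reaction stands one molecule, a five-membered ring of S3, N5, C1, C7 and C9, with the formal charges gone. For both members the right-hand side has two bonds that the left-hand side lacks: C1-C7 forms and S3-C9 forms. C7-C9 drops to a single bond, and C1-N5 is a double bond in the ring where the left-hand side draws a triple bond. None of the bonds of the left-hand side is gone altogether. The varied group sits directly on C7 on both sides, on an atom whose bonds change. The chlorine of the 2-chlorophenyl group stands on the ring carbon next to the one bound to C7; the five fluorines of the pentafluorophenyl group stand on all five remaining ring carbons.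

Right-hand side less left-hand side, taken between the separate, relaxed molecules of the two sides: that is either member's reaction energy; at neither level is a structure relaxed again: reactants and products stand as optimised at B3LYP-D3(BJ)/def2-SVP; which member has the lower, that is the more negative, reaction energy is said only for differences above 1.0 kcal/mol; neither the kind of energy nor the medium changes: each number is an electronic reaction energy in the gas phase.

For the reaction energy at B3LYP-D3(BJ)/def2-SVP the calculation returns -45.6 kcal/mol for the 2-chlorophenyl member and -43.1 kcal/mol for the pentafluorophenyl member; the difference comes to 2.5 kcal/mol, and the lower value belongs to the 2-chlorophenyl member.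

At ωB97M-V/def2-TZVP the reaction energy of the 2-chlorophenyl member is -52.2 kcal/mol and that of the pentafluorophenyl member -49.6 kcal/mol: the 2-chlorophenyl member is lower in reaction energy by 2.6 kcal/mol.

On paper, the pentafluorophenyl member's reaction forwards and the 2-chlorophenyl member's backwards add up to an exchange, whose energy is the pentafluorophenyl member's reaction energy less the 2-chlorophenyl member's.

The 2-chlorophenyl member's reaction energy shifts by -6.6 kcal/mol between B3LYP-D3(BJ)/def2-SVP and ωB97M-V/def2-TZVP; the pentafluorophenyl member's shifts by -6.5 kcal/mol; with its sign, the difference is +2.5 kcal/mol before and +2.6 kcal/mol after the change, 0.1 kcal/mol apart.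

Within the class (1,131 counted pairs from 621 reactions), the median shift of a reaction energy is 7.4 kcal/mol in size, the median change of a difference 0.5 kcal/mol; eight in ten differences change by 1.1 kcal/mol or less; a lower member can be named at B3LYP-D3(BJ)/def2-SVP in 879 pairs: at ωB97M-V/def2-TZVP the same member is lower in 798, the other in none, and the call is too close in 81; that count includes this pair.

Given a further pair from this class, take the difference at ωB97M-V/def2-TZVP to be its value at B3LYP-D3(BJ)/def2-SVP: within 1.1 kcal/mol of that value eight times out of ten; the lower member stays the lower in 798 of 879 pairs that can be ranked; single reaction energies are shifted at least twice as much, 7.4 kcal/mol against 0.5 kcal/mol in the median; what is measured is the change of level, not the error of either level.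

For this pair the rule is off by 0.1 kcal/mol, a miss within the 1.1 kcal/mol that covers eight pairs in ten; the 2-chlorophenyl member stays the lower member, at B3LYP-D3(BJ)/def2-SVP and at ωB97M-V/def2-TZVP.

How often such an estimate holds was counted on some computed cases of the class; for further cases it may hold less often.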